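`O=[C:3]1[CH:8]=[CH:1][C@@:2]1(F)c1ccco1`

The fluorine atom and the furyl ring both sit on C2, the one saturated carbon of the starting material, `O=[C:3]1[CH:8]=[CH:1][C@@:2]1(F)c1ccco1`. The furyl ring is joined to C2 through the ring carbon next to its oxygen atom, and C2 carries no hydrogen. With four different groups on it, C2 is a stereocentre as drawn. The molecule is built on a four-membered carbon ring that holds a ketone and one double bond, and the five-membered furan ring hangs from this ring as a substituent. In labelled form the reactant is `O=[C:3]1[CH:8]=[CH:1][C@@:2]1(F)c1ccco1`. The two ring neighbours of C2 are C3, the carbonyl carbon, and C1, which bears one hydrogen. C8 also bears one hydrogen and stands between C1 and C3, so C8 and C1 are the two ends of the ring double bond. The change as a whole is `O=[C:3]1[CH:8]=[CH:1][C@@:2]1(F)c1ccco1>>O=[C:3]=[CH:8]/[CH:1]=[C:2](/F)c1ccco1`. In this step C3-C2 breaks and the ring opens, C3-C8 rises to a double bond, C1-C2 rises to a double bond, and C8-C1 drops to a single bond. No atom joins or leaves, so reactant and product are isomers. The product, `O=[C:3]=[CH:8]/[CH:1]=[C:2](/F)c1ccco1`, is an open chain. C3 keeps its oxygen atom and is now the central carbon of a ketene group, between that oxygen and C8. C8 and C1 each keep their one hydrogen and link the ketene group to the far end of the chain. That end is C2, now an alkene carbon, and it still bears the fluorine atom and the furyl ring. Neither group changes its point of attachment. The stereocentre of the reactant is gone in the product. As drawn, the fluorine atom and C8 stand on opposite sides of the double bond at C2, and the furyl ring stands on the same side as C8. This reaction's class has a card, which rests on 59 reactions of our own computing; each is, as drawn, an electrocyclic ring opening of a cyclobutenone to a vinylketene, and has a path that joins its two ends; all of them have an aryl or hetaryl group as their varied group. At ωB97M-V/def2-TZVP//B3LYP-D3(BJ)/def2-SVP in the gas phase, all energies are electronic; a barrier counts from the minimum at the reactant end of the path. The card's median barrier is 29.2 kcal/mol, and eight of ten of its barriers lie between 24.1 kcal/mol and 37.2 kcal/mol. How far such an estimate carries, the members show: left out in turn and given the median of the others, they are missed by 4.5 kcal/mol on the mean; for 20% of them the estimate lies within two kcal/mol. The card's estimate for this reaction, made without it, comes to 29.2 kcal/mol. Computed for this reaction itself, the barrier is 26.1 kcal/mol. That lies inside the span of the card's middle eight tenths. The estimate came out 3.1 kcal/mol too high, a miss smaller than the card's mean error of 4.5 kcal/mol. At the saddle point, for C3-C2 eight of ten of the card's reactions have 2.11 Å to 2.17 Å, the card estimates 2.13 Å, and the calculation gives 2.13 Å. As judged by how far its bonds have changed, the saddle point is late.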